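`N[O:3][CH2:4][O:1][CH:7]=O`

An amino group sits on O3 and a formyl group sits on O1 in the step `N[O:3][CH2:4][O:1][CH:7]=O>>[O:1]=[CH2:4].N[O:3][CH:7]=O`. A class here gathers steps in which the same bonds change; in this step a carbon-oxygen bond forms, two carbon-oxygen bonds break and a carbon-oxygen single bond becomes a double bond; its fellow members are steps that start from one molecule, from two public data sets, recomputed here. Of a structure only the changing bonds, and which of them have an atom in common, decide on membership; 10 non-hydrogen atoms is the largest member's size.

The starting molecule is `N[O:3][CH2:4][O:1][CH:7]=O`, one open chain with no ring in it. The methylene carbon C4 carries two hydrogens and two oxygens, O3 and O1. O3 links C4 to the nitrogen of the amino group, which gives this oxygen a nitrogen on one side and a carbon on the other. O1 links C4 to C7. C7 is the carbon of the formyl group: it bears one hydrogen and a doubly bonded oxygen, and O1 is its third neighbour. O1, C7 and that doubly bonded oxygen make up an ester group. No atom carries a formal charge as drawn.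

Four bonds change among these atoms: C7-O3 forms, C7-O1 breaks, C4-O3 breaks, and C4-O1 rises to a double bond. O3, C4, O1 and C7 are the reacting atoms, and at the saddle point they form a ring of four atoms. The one molecule gives two. Formaldehyde, `[O:1]=[CH2:4]`, is made up of C4 with its two hydrogens and O1, and in `N[O:3][CH:7]=O` the formyl carbon C7 now bears O3, the oxygen that carries the amino group.

In this class one molecule passes through the saddle point; level, geometries and harmonic frequencies: B3LYP-D3(BJ)/def2-SVP; an ideal gas, 298.15 K, 1 atm; barriers count from the minimum at the reactant end of the path. A Gibbs free energy of activation adds to the electronic barrier the changes in zero-point energy, thermal enthalpy and, times minus the temperature, entropy. A correction of -2.3 kcal/mol leads from this step's barrier of 53.0 kcal/mol in electronic energy to 50.7 kcal/mol in free energy. Over 110 counted steps of the class: a median correction of -2.1 kcal/mol, -3.4 kcal/mol to -0.9 kcal/mol for four in five; this step's correction lies inside that range. An estimate for a further step of the class: its electronic barrier with 2.1 kcal/mol taken off, give or take 1.3 kcal/mol; at least four counted steps in five bear that out. Applied here the rule yields 50.9 kcal/mol, the calculation 50.7 kcal/mol; that leaves 0.2 kcal/mol, which is inside the margin.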